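What can a sceptic trust before any calculation? Only the drawing: `C=[C:7](C)[CH:5](C(C)(C)C)[CH2:3][NH2:8]>>C=[C:7](C)[NH2:8].CC(C)(C)[CH:5]=[CH2:3]`. C5 carries a tert-butyl group and is bonded to both C3 and C7. C3 is a methylene carbon and carries the amino group, whose nitrogen is N8. C7 is the internal alkene carbon: it bears a methyl group and a double bond to a terminal methylene carbon. On the right of the arrow, N8 sits on C7, and C3 and C5 are joined by a double bond.

Which bonds must change to get there? C7-N8 forms. C5-C7 breaks, and so does C3-N8. C5-C3 rises to a double bond. At the transition state the reacting atoms form a ring of four atoms.

What might one expect from these structures alone? The forecaster reasoned that this exchange would be orbitally unfavourable. It reasoned that the transition state would have to pay for the loss of two strong bonds before the new ones had formed much. The forecaster expected a barrier above that of an allowed sigmatropic step.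

The sequence of events was also open to reasoning. The forecaster reasoned that stretching C5-C7 would leave an allyl-like fragment on the C7 side (a mistake, since that fragment would be vinylic) and a stabilized carbon centre at C5. It judged C3-N8 to be a strong bond to a primary carbon. The forecaster thought that the nitrogen lone pair would begin bonding to C7 only once C7 had started to lose its partner. The forecaster expected C5-C7 to lengthen first, with both carbon-nitrogen bonds changing somewhat later. The forecaster reasoned that the bonds broken and formed would be of comparable strength. It expected the transition state to sit near the middle of the path. The forecaster also expected one stage and no hidden intermediate.

Three things now have to be known: the sequence of the bond changes, the place of the transition state and the height of the climb. Two conventions come before any of them. Energies are given in electronic energy at B3LYP-D3(BJ)/def2-SVP in the gas phase, unless something else is named, and a barrier is counted from the minimum at the reactant end of the path. The bond orders are of Wiberg's kind, in the IAO basis.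

What is there to look at? The three sigma bonds in play are the two carbon-nitrogen bonds and the bond between C5 and C7. In the calculation, at 25% of the stretch of the path in which the bonds change the electronic energy at B3LYP-D3(BJ)/def2-SVP in the gas phase is 60.7 kcal/mol above the minimum at the reactant end of the path, with C7-N8 at 1.72 Å (bond order 0.54), C5-C7 at 1.76 Å (0.83), C3-N8 at 1.49 Å (0.96).

Do these bonds change together or one after the other? Each bond's midpoint has to be located. C7-N8 is half changed at 26% of the stretch of the path in which the bonds change; C5-C7 is half changed at 47% of that stretch; C3-N8 is half changed at 70% of that stretch. Along the path C5-C7 lags behind C7-N8, and along the path C3-N8 lags behind C7-N8. The forecast that C5-C7 would change before C7-N8 does not hold. For the two bonds that break, the blind forecast that C5-C7 would change before C3-N8 along the path holds: along the path C5-C7 changes before C3-N8. What form does the path take as a whole? The forecast that the path would run in one stage holds: the path runs in one stage.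

Where, then, does the transition state lie? The transition state comes at 61% of the stretch of the path in which the bonds change. And how is that place to be judged? The blind forecast that the transition state would be central holds: judged by how far the bond changes have come, the transition state is central. How do the bonds stand against each other at that saddle point? At the transition state, C7-N8 is further along than C3-N8, and at the transition state, C3-N8 is less advanced than C5-C7.

The actual distances and bond orders are still needed. In the optimised structure, at 61% of the stretch of the path in which the bonds change the electronic energy at B3LYP-D3(BJ)/def2-SVP in the gas phase is 69.7 kcal/mol above the minimum at the reactant end of the path, with C7-N8 at 1.51 Å (bond order 0.90), C5-C7 at 2.28 Å (0.32), C3-N8 at 1.62 Å (0.75). At 61% of that stretch the path is not yet at its end: the energy there lies 65.4 kcal/mol above the minimum at the product end of the path. The step has a reaction energy in electronic energy between the minima at the two ends of the path at B3LYP-D3(BJ)/def2-SVP in the gas phase that comes to 4.3 kcal/mol.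

And how high is the climb that all this costs? The calculation gives a barrier of 69.7 kcal/mol in electronic energy above the minimum at the reactant end of the path at B3LYP-D3(BJ)/def2-SVP in the gas phase. Beside it stands a barrier of 74.3 kcal/mol in electronic energy above the minimum at the reactant end of the path at ωB97M-V/def2-TZVP//B3LYP-D3(BJ)/def2-SVP in the gas phase. The blind forecast of 72.0 kcal/mol for the barrier in electronic energy above the minimum at the reactant end of the path at B3LYP-D3(BJ)/def2-SVP in the gas phase lies 2.3 kcal/mol over the calculated value.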